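The forecaster could see the drawing of one reaction, the bonds that change in it, the level and the medium, and it could see no number of the calculation. A reader of the same drawing starts from the same place.

The reaction as drawn runs `C[S-:9].CC(C)[N+:7](C)(C)[CH3:2]>>C[S:9][CH3:2].CC(C)[N:7](C)C`.

As drawn, from left to right, this step is a bimolecular nucleophilic substitution at an onium salt by an anion.

Partner A is `C[S-:9]`, which bears S9, and partner B is `CC(C)[N+:7](C)(C)[CH3:2]`, which bears C2 and N7.

Each partner can be read off atom by atom. Partner A is an anion, with the negative charge on S9 and one methyl group on that sulfur. Partner B is a cation with the positive charge on N7. Four carbon groups stand on that nitrogen: an isopropyl group, two methyl groups and the methyl carbon C2, which bears three hydrogens. On the right of the arrow S9 stands between two methyl groups, and N7 keeps its isopropyl group and two methyl groups. Counting the charges, the left side holds one anion and one cation, and the right side holds neither. S9-C2 forms and C2-N7 breaks, so the methyl carbon C2 passes from nitrogen to sulfur.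

What should the barrier be, from these structures alone? The forecaster reasoned that the sulfur anion would be a soft nucleophile, well suited to attack at a saturated carbon. It thought that the medium would stabilise the anion in the complex of the two partners. It concluded that a barrier should remain for this exchange of charge, although the step should run downhill. It guessed one figure for that barrier.

And what should the saddle point look like? The forecaster argued that a large third-row atom should give a long forming distance, so S9-C2 should stay well above its final value there. The forecaster expected C2-N7 to be stretched at that point but not yet very long. It guessed a distance for each of the two bonds. Since the step should run downhill, the transition state should lie toward the reactant side. The forecaster concluded that the transition state would be early.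

What does the calculation find at the top of the path? The saddle point has a single imaginary frequency of 554i cm-1, and the structure there shows an angle S9-C2-N7 of 177° at the transition state. Along the path the bonds change in one stage. Both bonds take part in the motion: S9-C2 makes up 45% of the stretching of the two forming and breaking bonds in the imaginary mode, and C2-N7 makes up 55% of the stretching of the two forming and breaking bonds in the imaginary mode.

How long is the bond that breaks? For C2-N7 the optimised structures span a C2-N7 distance of 1.50 Å at the reactant end of the path to a C2-N7 distance of 2.03 Å at the transition state. The forecast of 2.05 Å for C2-N7 turned out 0.02 Å too long, which counts as a hit.

And the bond that forms? For S9-C2 the calculation places an S9-C2 distance of 1.82 Å at the product end of the path and an S9-C2 distance of 2.45 Å at the transition state. The forecast of 2.55 Å for S9-C2 turned out 0.10 Å too long, which counts as a hit.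

How far have the two bonds come at that point? By bond order is meant the Wiberg bond order in the IAO basis, by charge the IAO charge, at B3LYP-D3(BJ)/ma-def2-SVP (with p functions on hydrogen). The transition state carries a bond order of 0.48 for S9-C2 at the transition state and a bond order of 0.43 for C2-N7. As progress, S9-C2 stands at 46% of its change in bond order, and C2-N7 stands at 55% of its change in bond order. On average the two forming and breaking bonds stand at 50% of their change in bond order, and the same structure has a synchronicity of 0.91 at the transition state. The blind forecast that the transition state would be early does not hold: the saddle point is central.

Where has the charge gone by then? The sulfur atom passes from -0.87 e on S9 at the reactant end of the path to -0.54 e on S9 at the transition state. The nitrogen atom passes from 0.07 e on N7 at the reactant end of the path to -0.09 e on N7 at the transition state. The carbon between them stands at -0.29 e on C2 at the reactant end of the path and -0.28 e on C2 at the transition state. Partner A has given up 0.39 e of charge at the transition state, and partner B has taken up 0.39 e of charge at the transition state.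

Which pair of frontier orbitals stands closer in energy? The gap from the HOMO of partner B to the LUMO of partner A at B3LYP-D3(BJ)/ma-def2-SVP (with p functions on hydrogen), 10.5 eV, is larger than the gap from the HOMO of partner A to the LUMO of partner B at B3LYP-D3(BJ)/ma-def2-SVP (with p functions on hydrogen), 4.9 eV.

How much does the step release, and how high is the climb? What follows is electronic energy at ωB97M-V/def2-TZVP on geometries from B3LYP-D3(BJ)/ma-def2-SVP (with p functions on hydrogen) in a conductor-like polarizable continuum model of acetonitrile, with each barrier counted from the complex of the two partners, wherever nothing else is named; the geometries were optimised in that medium too. For the whole step the calculation has a reaction energy of -12.1 kcal/mol in electronic energy between the minima at the two ends of the path at ωB97M-V/def2-TZVP//B3LYP-D3(BJ)/ma-def2-SVP (with p functions on hydrogen) in a conductor-like polarizable continuum model of acetonitrile.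

Next the gas phase serves as a reference. Going from the gas phase to a conductor-like polarizable continuum model of acetonitrile at B3LYP-D3(BJ)/ma-def2-SVP (with p functions on hydrogen), both on the geometries optimised in a conductor-like polarizable continuum model of acetonitrile, in electronic energy, raises the barrier, counted from the complex of the two partners, by 27.8 kcal/mol.

Last comes the barrier itself. One set of structures, the saddle point and the minima on both sides as optimised at B3LYP-D3(BJ)/ma-def2-SVP (with p functions on hydrogen), gives a barrier in electronic energy above the complex of the two partners in a conductor-like polarizable continuum model of acetonitrile of 24.3 kcal/mol at B3LYP-D3(BJ)/ma-def2-SVP (with p functions on hydrogen), 21.6 kcal/mol at B3LYP-D3(BJ)/def2-TZVP, 27.9 kcal/mol at M06-2X/def2-TZVP, 28.5 kcal/mol at ωB97X-D/def2-TZVP and 27.5 kcal/mol at ωB97M-V/def2-TZVP. The blind forecast of 17.0 kcal/mol for the barrier in electronic energy above the complex of the two partners at ωB97M-V/def2-TZVP//B3LYP-D3(BJ)/ma-def2-SVP (with p functions on hydrogen) in a conductor-like polarizable continuum model of acetonitrile turned out 10.5 kcal/mol too low.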